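`C[C:8](N)=[O:2].C/[N:5]=[N:6]/N`

Two bonds have to be made: N6-C8 forms and N5-O2 forms. I start from that. The partners are `C[C:8](N)=[O:2]` and `C/[N:5]=[N:6]/N`. In the amide, C8 carries a methyl group, an amino group and the doubly bonded O2. In the other molecule, N5 carries a methyl group and N6 an amino group, with a double bond drawn between the two nitrogens.

I follow the arrows. C8-O2 drops to a single bond. N6-N5 drops to a single bond. No bond is broken outright. The product is `C[N:5]1[O:2][C:8](C)(N)[N:6]1N`. Its ring holds O2, C8, N6 and N5, and every substituent stays on the atom that bore it.

At the saddle point the reacting atoms form a ring of four atoms. I commit to that shape and move on.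

Now I need an energy, and a convention for it: what follows is electronic energy at B3LYP-D3(BJ)/def2-SVP in the gas phase wherever nothing else is named, with each barrier counted from the separated molecules.

How high is the climb at the level where the geometries were found? The calculation gives a barrier of 81.7 kcal/mol in electronic energy above the separated molecules at B3LYP-D3(BJ)/def2-SVP in the gas phase.

Next question. What does the same functional give on these geometries once the dispersion term is left out? The calculation gives a barrier of 87.8 kcal/mol in electronic energy above the separated molecules at B3LYP/def2-SVP//B3LYP-D3(BJ)/def2-SVP in the gas phase. For the term itself, the calculation says that at B3LYP-D3(BJ)/def2-SVP, in electronic energy, the D3(BJ) dispersion term lowers the barrier, counted from the separated molecules, by 6.1 kcal/mol.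

Then the other functional, with the other basis set. What does it make of this saddle point? The single points give a barrier of 84.7 kcal/mol in electronic energy above the separated molecules at ωB97M-V/def2-TZVP//B3LYP-D3(BJ)/def2-SVP in the gas phase.

How does that stand against the geometry's own level? By the calculation, going from B3LYP-D3(BJ)/def2-SVP to ωB97M-V/def2-TZVP//B3LYP-D3(BJ)/def2-SVP, in electronic energy in the gas phase, raises the barrier, counted from the separated molecules, by 3.0 kcal/mol.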